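`[Au+:3]<-1(<-[C:2]2N(c3c(C(C)C)cccc3C(C)C)C=CN2c2c(C(C)C)cccc2C(C)C)<-[C:4](#[C:1]1c1c(ccc(C2C[C@@H](C)C(=O)NN=2)c1)[NH2:5])C`

The organic partner is an aryl alkyne held side-on by gold through its carbons C1 and C4. C4 carries a methyl group, and C1 is bonded to a benzene ring; the ring carbon next to that bond bears the amino nitrogen N5, and a methyl-substituted pyridazinone ring sits para to N5. The step reads `[Au+:3]<-1(<-[C:2]2N(c3c(C(C)C)cccc3C(C)C)C=CN2c2c(C(C)C)cccc2C(C)C)<-[C:4](#[C:1]1c1c(ccc(C2C[C@@H](C)C(=O)NN=2)c1)[NH2:5])C>>[Au:3]([C:1]1=[C:4](C)[NH2+:5]c2c1cc(cc2)C1=NNC(=O)[C@H](C)C1)<-[C:2]1N(c2c(cccc2C(C)C)C(C)C)C=CN1c1c(C(C)C)cccc1C(C)C`. What happens here is the closure of a five-membered ring by a neighbouring heteroatom on a gold-bound alkyne. In the starting complex Au3 bears a bis(diisopropylphenyl) imidazolylidene carbene. The neural network potential OrbMol v2 yielded both energies and geometries. The whole is a singly charged cation, computed without a counterion. In the drawing C4-N5 forms, and Au3-C4 breaks. The new ring holds C1, C4, N5 and the benzene carbons between them. In the end structure it is an indole-type ring with the methyl group on C4, an ammonium nitrogen at N5 and gold on C1, and Au3 stays bonded to the carbene carbon C2.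

The forecaster had the drawing, the kind of step, the method and a note on the starting form, but no number. The forecaster read the start as a cationic gold complex and took the carbene for a strong donor that tempered the metal's electrophilicity, while its flanking aryl groups mainly shielded the metal and did little at the reacting carbons. Gold was thought to slip toward C1, because positive charge built on C4 as the amine attacked, and the methyl group at C4 stabilised that charge only modestly. The forecaster judged N5 a weak nucleophile, further weakened by the conjugated ring acceptor para to it, and reasoned that the ring closure forced its lone pair out of conjugation at a strained angle, which pointed to a middling barrier rather than a nearly free closure. It mistook the new ring of the indole-like product for aromatic, though N5 has no lone pair left to make it so, and reasoned that this supposed aromaticity, with the strong gold-to-carbon bond at C1, argued for a downhill step, while an ammonium nitrogen stripped of its aniline conjugation, bearing the charge alone in the gas phase, argued against it. The saddle point was pictured as early to central, with gold by then almost singly bound to C1, and simple geometry from a short, bent carbon-carbon link then fixed the place of Au3-C4.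

OrbMol v2 approximates ωB97M-V/def2-TZVPD, and a small network trained at that level on like steps corrected its electronic energies. What is the barrier, and where does the second minimum lie? Gas-phase electronic energy is meant, measured from the first minimum. The closure crosses a 17.6 kcal/mol barrier. The path was followed from one initial conformer. The second minimum sits 2.4 kcal/mol below the first, and from there the path has a return barrier of 20.0 kcal/mol. The electronic energies hold no zero-point energy. For the barrier the guess stood at 14.0 kcal/mol, 3.6 kcal/mol too low. For the end minus the start the guess came to -11.0 kcal/mol, 8.6 kcal/mol too low.

The geometry runs along the same path, starting with the forming ring bond. C4-N5 moves from 2.30 Å at the transition state to 1.52 Å in the product form. For C4-N5 in the transition structure the guess came to 2.02 Å, 0.28 Å too short. At the saddle point Au3-C4 measures 2.71 Å; it is 2.25 Å in the reactant form and 3.06 Å in the product form. On Au3-C4 at the saddle the forecaster offered 2.68 Å, which is 0.03 Å too short. The carbon C1 tells the rest of the story. In the reactant form Au3-C1 is 2.29 Å, at the saddle point 2.08 Å, in the product form 2.04 Å. C1-C4 is 1.23 Å in the reactant form, 1.26 Å at the transition state and 1.34 Å in the product form. In the reactant form the angle Au3-C1-C4 is 72°, at the saddle point 106°, in the product form 129°. The angle C2-Au3-C1 goes from 176° in the transition structure to 178° in the product form. Just this one step of the cycle was calculated.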